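`[CH3:5][OH:9].C[C:3](C)=[N:6]c1ccc(C#N)cc1`

Let us start at the board with what sits on the reacting atoms. On one side we draw methanol, `[CH3:5][OH:9]`, with H5 on its carbon C5 and H9 on its oxygen O9. On the other side stands an imine: C3 carries two methyl groups and N6 carries an aryl ring. We write the whole step for the 4-cyanophenyl member as `[CH3:5][OH:9].C[C:3](C)=[N:6]c1ccc(C#N)cc1>>[CH2:5]=[O:9].C[CH:3](C)[NH:6]c1ccc(C#N)cc1`. The bonds H5-C3 and H9-N6 form, H5-C5 and O9-H9 break, C5-O9 rises to a double bond and C3-N6 drops to a single bond. Every member shares all of this.

What differs is the ring on N6, and we can sort the rings as drawn. Two of them carry a cyano group: `C[C:3](C)=[N:6]c1ccc(C#N)cc1` has it para to the ring carbon bound to N6, and `C[C:3](C)=[N:6]c1cccc(C#N)c1` has it meta. The pentafluorophenyl member, `C[C:3](C)=[N:6]c1c(F)c(F)c(F)c(F)c1F`, has fluorine on all five free ring carbons, two of them right next to the carbon bound to N6. The 4-bromophenyl member, `CC(C)=Nc1ccc(Br)cc1`, has a single bromine para. The 3,5-difluorophenyl member, `CC(C)=Nc1cc(F)cc(F)c1`, has two fluorines, both meta. In the four rings other than the pentafluorophenyl one, both carbons next to the junction bear hydrogen.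

What would we guess from these drawings alone? The forecaster pictured H5 going to C3 as a hydride and H9 going to N6 as a proton in one cyclic transition state. The forecaster reasoned that the hydride transfer would be the demanding part and that negative charge would gather on the imine fragment. It reasoned that a ring pulling electron density away would stabilize that charge and lower the barrier. The forecaster judged that the para cyano group would do this best and would give the lowest barrier. It expected that the pentafluorophenyl member would come second, since its ortho fluorines should twist the ring and fluorine should act as a pi donor. Two meta fluorines were thought to outweigh one meta cyano group, so the 3,5-difluorophenyl member should lie below the 3-cyanophenyl member. The para bromine was thought to be a weak puller offset by its lone pairs, and the 4-bromophenyl member should have the highest barrier.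

Before we write any energy on the board, the level is ωB97M-V/def2-TZVP//B3LYP-D3(BJ)/def2-SVP in the gas phase and the energies are given in electronic energy, unless something else is named; a barrier is counted from the separated molecules. The blind forecast that the barriers would rise in the order the 4-cyanophenyl member, the pentafluorophenyl member, the 3,5-difluorophenyl member, the 3-cyanophenyl member and the 4-bromophenyl member does not hold: in rising order of the barrier in electronic energy above the separated molecules at ωB97M-V/def2-TZVP//B3LYP-D3(BJ)/def2-SVP in the gas phase: the 4-bromophenyl member, 30.7 kcal/mol, and the 3-cyanophenyl member, 31.0 kcal/mol, and the 3,5-difluorophenyl member, 31.3 kcal/mol, and the 4-cyanophenyl member, 31.4 kcal/mol, about the same; the pentafluorophenyl member, 34.8 kcal/mol. Across the five we have a range of 4.1 kcal/mol between the lowest and the highest value of the barrier in electronic energy above the separated molecules at ωB97M-V/def2-TZVP//B3LYP-D3(BJ)/def2-SVP in the gas phase in the series.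

Which other quantity moves from member to member? We try the overall energy of the step. For the two cyano rings the calculation gives a reaction energy for the 4-cyanophenyl member of -1.0 kcal/mol in electronic energy between the separate, relaxed molecules of the two sides at ωB97M-V/def2-TZVP//B3LYP-D3(BJ)/def2-SVP in the gas phase. Beside it we write a reaction energy for the 3-cyanophenyl member of -0.3 kcal/mol in electronic energy between the separate, relaxed molecules of the two sides at ωB97M-V/def2-TZVP//B3LYP-D3(BJ)/def2-SVP in the gas phase. The ring with five fluorines comes with a reaction energy for the pentafluorophenyl member of 0.6 kcal/mol in electronic energy between the separate, relaxed molecules of the two sides at ωB97M-V/def2-TZVP//B3LYP-D3(BJ)/def2-SVP in the gas phase. For the bromine ring we note a reaction energy for the 4-bromophenyl member of 0.1 kcal/mol in electronic energy between the separate, relaxed molecules of the two sides at ωB97M-V/def2-TZVP//B3LYP-D3(BJ)/def2-SVP in the gas phase. The last entry on the board is a reaction energy for the 3,5-difluorophenyl member of -0.6 kcal/mol in electronic energy between the separate, relaxed molecules of the two sides at ωB97M-V/def2-TZVP//B3LYP-D3(BJ)/def2-SVP in the gas phase.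

Now we look inside the saddle point, one bond at a time. Bond orders are Wiberg bond orders in the IAO basis and charges are IAO charges, at B3LYP-D3(BJ)/def2-SVP. The transition state is central in all five members. What about the two bonds at H9? In rising order of the length of H9-N6 at the transition state: the 4-bromophenyl member, 1.10 Å, and the 3,5-difluorophenyl member, 1.11 Å, and the 3-cyanophenyl member, 1.11 Å, and the 4-cyanophenyl member, 1.11 Å, about the same; the pentafluorophenyl member, 1.15 Å. In rising order of the length of O9-H9 at the transition state: the pentafluorophenyl member, 1.36 Å; the 4-cyanophenyl member, 1.43 Å, and the 3,5-difluorophenyl member, 1.44 Å, and the 3-cyanophenyl member, 1.44 Å, and the 4-bromophenyl member, 1.46 Å, about the same.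

We stay with the pentafluorophenyl member and look at H5, the hydrogen passing between C5 and C3. The optimised structure has H5-C3 measuring 1.49 Å at the transition state of the pentafluorophenyl member and H5-C5 measuring 1.28 Å. At the transition state of the pentafluorophenyl member, H5-C5 and H5-C3 are about equally far along. H9-N6 is further along than H5-C3 at the transition state of the pentafluorophenyl member, and at the transition state of the pentafluorophenyl member, O9-H9 and H9-N6 are about equally far along.

Next we set the 4-bromophenyl member beside it. The same two bonds give H5-C3 measuring 1.52 Å at the transition state of the 4-bromophenyl member and H5-C5 measuring 1.27 Å. H5-C5 and H5-C3 are about equally far along at the transition state of the 4-bromophenyl member. At the transition state of the 4-bromophenyl member, H9-N6 is further along than H5-C3, and O9-H9 and H9-N6 are about equally far along at the transition state of the 4-bromophenyl member.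

One more pair goes on the board, for the oxygen. We write O9 with a charge of -0.51 e at the transition state of the pentafluorophenyl member next to O9 with a charge of -0.54 e at the transition state of the 4-bromophenyl member.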